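Here is the step, `C(CCC)CCOc1nccn[c:3]1[C@H:1]1[C@H]2CN(CCC2)C1.c12C([N:8]([O:9])C(=O)c2cccc1)=O>>C(Oc1nccn[c:3]1[C:1]1[C@H]2CN(CCC2)C1)CCCCC.c12ccccc2C([N:8]([OH:9])C1=O)=O`: how large is the barrier, and where does H1 stand at the saddle point?

The forecaster thought that the oxygen radical of the phthalimide oxyl would take H1 from C1, leaving a carbon radical and the neutral hydroxy imide. It reasoned that C1 was activated, being tertiary and joined through C3 to the pyrazine ring. The new radical should spread into that ring, with some help from the alkoxy group. The forecaster judged that the amine nitrogen would give no direct lone-pair help. It argued that the oxyl would draw electron density from the carbon at the saddle point, and that the electron-poor pyrazine would work slightly against this. The bicyclic frame should limit flattening at C1, so full stabilisation would not be reached at the transition state. The forecaster judged the new oxygen-hydrogen bond slightly stronger than the carbon-hydrogen bond lost, and it expected a mildly exothermic step. The two bonds should then be stretched to a like degree at the saddle point. The forecaster expected H1-O9 to be the shorter distance there, from the usual difference between the two bond types. Loss of zero-point energy in the stretching mode should lower the barrier, while tightening of the two partners should raise the free energy. The forecaster was given the drawings, the changing bonds, the method and what was asked, and no number.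

As drawn, the step is a hydrogen atom transfer to the phthalimide N-oxyl radical.

The source of both geometries and energies is the neural network potential OrbMol v2. The potential imitates ωB97M-V with def2-TZVPD. The electronic energies were corrected by a small network trained on related steps at the potential's target DFT level.

On energies, the scale is gas-phase free energy (low modes treated after Grimme, 298 K, 1 atm), from the two partners' complex. For the height of the step, the calculation returns a barrier of 16.1 kcal/mol. The blind guess of 12.0 kcal/mol for the barrier lay 4.1 kcal/mol too low. Across the step stands a reaction energy that comes to -2.5 kcal/mol from the first minimum to the last, where the products lie together as one complex. The barrier counts from one conformer and arrangement of the partners, and a lower one is not ruled out.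

Now the bonds beside the transfer. On the ring side, the structures show C3-C1 measuring 1.50 Å at the path's reactant end, a C3-C1 distance of 1.48 Å at the saddle point and a C3-C1 distance of 1.39 Å at the path's product end. On the imide side come an N8-O9 distance of 1.25 Å at the reactant end, an N8-O9 distance of 1.32 Å at the saddle point and an N8-O9 distance of 1.36 Å at the path's end.

Next, the bond that breaks. In the reactant the substrate has C1-H1 measuring 1.09 Å at the path's reactant end. The transition state has C1-H1 measuring 1.30 Å. The forecast of 1.30 Å for C1-H1 was right to the printed digit.

Last comes the bond that forms. In the product the calculation places H1 at an H1-O9 distance of 0.98 Å in the path's last minimum. The computed saddle point shows an H1-O9 separation of 1.26 Å. The forecast of 1.21 Å for H1-O9 proved 0.05 Å too short. A hydrogen bond that is not drawn joins the former H1 to a ring nitrogen (one bond from C3) at the end. The correction enters the electronic energy only, and the thermal terms are the potential's own.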